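`CC(C)c1ccc[n:9][c:5]1[N:1]=[N+:2]=[N-:6]`

The one bond to make is N9-N6, between the ring nitrogen and the end nitrogen of the azide group, in `CC(C)c1ccc[n:9][c:5]1[N:1]=[N+:2]=[N-:6]>>CC(C)c1ccc[n:9]2[c:5]1[n:1][n:2][n:6]2`. As drawn, from left to right, this step is an azide-tetrazole ring closure. No bond is drawn as broken. On the left stands a pyridine with two neighbouring substituents: an azide group on C5 and an isopropyl group on the ring carbon next to C5. C5 is also bonded to the ring nitrogen N9, which carries no hydrogen and no substituent. The azide group is a chain of three nitrogens, N1, N2 and N6, joined to the ring through N1, with a formal plus on N2 and a formal minus on N6. N6 is bonded to N2 alone. On the right stands one bicyclic molecule made of the same atoms, with no formal charges. It has a five-membered ring fused to a six-membered ring, and the two rings share one carbon and one nitrogen. The new ring runs C5, N1, N2, N6, N9 and back to C5. N9 has three bonds on the right, the new one being to N6. C5-N1, drawn single on the left, gains double-bond character on the right. Reaction energies are differences between the reactant and the product, each at its lowest located minimum; the geometries come from B3LYP-D3(BJ)/def2-SVP and stay the same at both levels; the energies are electronic, in the gas phase. This step's reaction energy is -1.2 kcal/mol at B3LYP-D3(BJ)/def2-SVP and -6.8 kcal/mol at ωB97M-V/def2-TZVP; that is a shift of -5.6 kcal/mol. In this class, with 401 steps counted, the median shift is -5.7 kcal/mol, with eight of ten between -6.2 kcal/mol and -5.1 kcal/mol; among those counted, this step lies inside that span. With a further step of this class in hand, its reaction energy at B3LYP-D3(BJ)/def2-SVP less 5.7 kcal/mol stands for the one at ωB97M-V/def2-TZVP, give or take 0.6 kcal/mol, that span's farthest reach from its median; such a margin covers the move from one level to the other and says nothing of the error left at the second. This step by the rule: -1.2 kcal/mol less 5.7 kcal/mol comes to -6.9 kcal/mol; the calculation at ωB97M-V/def2-TZVP has -6.8 kcal/mol, 0.1 kcal/mol away, inside the margin.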